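Question: what does "the barrier" of this step mean, when one and the same saddle point can be quoted as several different numbers?

Answer: the ring of atoms in which the bonds change can be read from the reaction as drawn, `CC(=O)[C:8]#[N+:7][O-:1].CC(C)(Br)[CH:6]=[O:2]>>CC(=O)[C:8]1=[N:7][O:1][C@H:6](C(C)(C)Br)[O:2]1`. As drawn, from left to right, this step is a 1,3-dipolar cycloaddition of a nitrile oxide to a carbonyl group. The ring at the transition state has five atoms: C8, N7, O1, C6 and O2. On the left, C8 carries the acetyl group and is joined to N7, which bears a positive formal charge and holds O1, which bears a negative one. The other molecule brings the aldehyde group, with C6 attached to a carbon that carries bromine and two methyl groups. Two bonds form, C8-O2 and O1-C6. O2-C6 drops to a single bond. C8-N7 is drawn triple on the left and double on the right. The product holds a five-membered ring of two carbons, two oxygens and one nitrogen.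

Three questions arise from these structures. How high is the saddle point above the starting molecules? How does that number respond when the energy is taken at other levels on the same geometries, and when a continuum solvent enters? Where does the step end?

A height needs a convention before it means anything: the level is ωB97M-V/def2-TZVP//B3LYP-D3(BJ)/def2-SVP in the gas phase and the energies are given in electronic energy, unless something else is named; a barrier is counted from the separated molecules. On this convention the step has a barrier of 9.9 kcal/mol in electronic energy above the separated molecules at ωB97M-V/def2-TZVP//B3LYP-D3(BJ)/def2-SVP in the gas phase. That is one correct answer, and the same saddle point carries others.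

The geometries stay as they are while the energy is taken anew: the barrier in electronic energy above the separated molecules in the gas phase, always with the saddle point and the minima on both sides as optimised at B3LYP-D3(BJ)/def2-SVP, comes to 7.1 kcal/mol at B3LYP-D3(BJ)/def2-SVP, 8.8 kcal/mol at M06-2X/6-31G(d), 10.8 kcal/mol at ωB97X-D/def2-SVP and 9.9 kcal/mol at ωB97M-V/def2-TZVP. Each of these can be read against the level that supplied the geometries. For the first comparison, going from B3LYP-D3(BJ)/def2-SVP to M06-2X/6-31G(d)//B3LYP-D3(BJ)/def2-SVP, in electronic energy in the gas phase, raises the barrier, counted from the separated molecules, by 1.7 kcal/mol. For the second, going from B3LYP-D3(BJ)/def2-SVP to ωB97X-D/def2-SVP//B3LYP-D3(BJ)/def2-SVP, in electronic energy in the gas phase, raises the barrier, counted from the separated molecules, by 3.7 kcal/mol.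

Last comes the medium, with two continuum models for each of two solvents. In the first solvent, going from the gas phase to a conductor-like polarizable continuum model of acetonitrile at B3LYP-D3(BJ)/def2-SVP, in electronic energy, raises the barrier, counted from the separated molecules, by 3.4 kcal/mol. With the second model of that solvent, going from the gas phase to the SMD (solvation model based on density) continuum model of acetonitrile at B3LYP-D3(BJ)/def2-SVP, in electronic energy, raises the barrier, counted from the separated molecules, by 3.3 kcal/mol. Turning to the other solvent, going from the gas phase to a conductor-like polarizable continuum model of toluene at B3LYP-D3(BJ)/def2-SVP, in electronic energy, raises the barrier, counted from the separated molecules, by 1.8 kcal/mol. With its second model, going from the gas phase to the SMD (solvation model based on density) continuum model of toluene at B3LYP-D3(BJ)/def2-SVP, in electronic energy, raises the barrier, counted from the separated molecules, by 2.5 kcal/mol.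

There remains the end of the step, the closed ring on the right of the drawing. The path ends with a reaction energy in electronic energy between the minima at the two ends of the path at B3LYP-D3(BJ)/def2-SVP in the gas phase that comes to -22.3 kcal/mol. The step also has a reaction energy in electronic energy between the minima at the two ends of the path at ωB97M-V/def2-TZVP//B3LYP-D3(BJ)/def2-SVP in the gas phase that comes to -32.2 kcal/mol.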